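At the reactant end of the path two separate molecules stand side by side: `N#C[C:8]#[N+:5][O-:9]`, a linear chain in which C8 carries a cyano group and is triply bonded to the positively charged N5, which in turn bears the negatively charged O9; and `CO/[CH:1]=[CH:7]\C`, an alkene whose C1 carries a methoxy group and whose C7 carries a methyl group. The product `CO[C@@H:1]1[C:8](C#N)=[N:5][O:9][C@@H:7]1C` is a ring of five atoms as drawn, made up of C1, C8, N5, O9 and C7. Reading the two sides against each other gives the list of changes. C8-C1 forms and O9-C7 forms, and these two new bonds join the ends of the three-atom unit to the two alkene carbons. C8-N5 drops to a double bond. C1-C7 drops to a single bond. The formal charges on N5 and O9 are gone in the product. At the saddle point the reacting atoms form a ring of five atoms.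

The drawn structures leave several things open. How far apart are the bonding partners where the bond changes begin, and what has the system already paid in energy there? Where on the path does the transition state lie, and how high is it? Do the bond changes come in one stage or in several? Where does each of the two new bonds reach the midpoint of its change?

Two conventions are needed to follow the path. For the energies, barriers are counted from the complex of the two partners; unless something else is named they are given in electronic energy, in the gas phase, at B3LYP-D3(BJ)/def2-SVP. For the electronic description, the charges are IAO charges and the bond orders are of Wiberg's kind, in the IAO basis.

The place to look at the start of the stretch is the pair of gaps between C8 and C1 and between O9 and C7: at 4% of the stretch of the path in which the bonds change the electronic energy at B3LYP-D3(BJ)/def2-SVP in the gas phase is 12.6 kcal/mol above the complex of the two partners, with C8-C1 at 2.61 Å (bond order 0.06), O9-C7 at 2.57 Å (0.06).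

Next comes the question of the summit. In the calculation the transition state comes at 30% of the stretch of the path in which the bonds change, and judged by how far the bond changes have come, the transition state is early. The structure there is described by both gaps again: at 30% of the stretch of the path in which the bonds change the electronic energy at B3LYP-D3(BJ)/def2-SVP in the gas phase is 17.0 kcal/mol above the complex of the two partners, with C8-C1 at 2.31 Å (bond order 0.25), O9-C7 at 2.32 Å (0.21). The height of this summit is a barrier in electronic energy above the complex of the two partners at B3LYP-D3(BJ)/def2-SVP in the gas phase that comes to 17.0 kcal/mol. A single-point energy on the same geometry yields a barrier in electronic energy above the complex of the two partners at ωB97M-V/def2-TZVP//B3LYP-D3(BJ)/def2-SVP in the gas phase that comes to 19.6 kcal/mol.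

Beyond the summit the matter of interest is how the changes are spread over the path. On this the computed profile is plain: along the path the bonds change in one stage. For the carbon-carbon bond, C8-C1 reaches half of its change at 47% of the stretch of the path in which the bonds change. For the carbon-oxygen bond, O9-C7 reaches half of its change at 53% of that stretch.

What remains is the product end of the stretch, where the ring atoms C1, C8, N5, O9 and C7 are all linked and the two new bonds can be read against ordinary single bonds: at 100% of the stretch of the path in which the bonds change the electronic energy at B3LYP-D3(BJ)/def2-SVP in the gas phase is 27.8 kcal/mol below the complex of the two partners, with C8-C1 at 1.60 Å (bond order 0.92), O9-C7 at 1.59 Å (0.83).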